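One group is swapped: the alkyne partner is `CC#CC(F)F` in the difluoromethyl member and `CC#CCC#N` in the cyanomethyl member. Everything else stays the same, including the other partner, `C=[N+](C)[N-]C(C)=O`. The reaction of the difluoromethyl member is drawn as `CC(=O)[N-:5][N+:7](C)=[CH2:4].C[C:1]#[C:8]C(F)F>>CC(=O)[N:5]1[N:7](C)[CH2:4][C:8](C(F)F)=[C:1]1C`, and the cyanomethyl member carries its own group at that position. Reading the labels, two bonds form, C4-C8 and N5-C1. C4-N7 drops to a single bond, and the triple bond C8-C1 ends as a double bond.

Where does the swap sit? The varied group hangs directly on C8, an atom that gains a bond in this step. C1, the other alkyne carbon, takes the second new bond and carries a methyl group in both members. That leaves three things to establish. Does the barrier respond to the swap at all? If it does, does the bond reaching the substituted carbon differ between the two transition states? And does anything differ at the bond one atom further from the group?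

A barrier means nothing until its terms are fixed: energies are given in electronic energy at ωB97M-V/def2-TZVP//B3LYP-D3(BJ)/def2-SVP in the gas phase and a barrier is counted from the complex of the two partners, unless something else is named. In the calculation, from the cyanomethyl member to the difluoromethyl member the barrier in electronic energy above the complex of the two partners at ωB97M-V/def2-TZVP//B3LYP-D3(BJ)/def2-SVP in the gas phase goes down by 3.1 kcal/mol, from 17.8 kcal/mol to 14.7 kcal/mol.

That number does not say where on the path the two members stand, and a sceptic wants that settled next. On position along the path, the transition state is early in both members. Now the bond at the substituted carbon: how long is it in each structure? Here, C4-C8 at the transition state of the difluoromethyl member, 2.21 Å, is longer than that bond at the transition state of the cyanomethyl member, 2.17 Å.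

What of the other new bond, and how far has each bond come? Those questions need a definition: bond orders are Wiberg bond orders in the IAO basis, at B3LYP-D3(BJ)/def2-SVP. For these quantities, the two members are about the same in the N5-C1 distance, the share of its change in bond order that C4-C8 has made and the share of its change in bond order that N5-C1 has made, all at the transition state.

Where does each member end up once the ring is closed? Comparing the two ends of the path, the reaction energy in electronic energy between the minima at the two ends of the path at ωB97M-V/def2-TZVP//B3LYP-D3(BJ)/def2-SVP in the gas phase for the cyanomethyl member, -54.5 kcal/mol, is higher than that for the difluoromethyl member, -55.9 kcal/mol.

One check remains: does the gap between the barriers hang on the choice of method? Taken at the geometry's own level, the calculation gives a barrier for the cyanomethyl member of 14.6 kcal/mol in electronic energy above the complex of the two partners at B3LYP-D3(BJ)/def2-SVP in the gas phase. Beside it stands a barrier for the difluoromethyl member of 12.4 kcal/mol in electronic energy above the complex of the two partners at B3LYP-D3(BJ)/def2-SVP in the gas phase.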